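`Cl[C:5]1=[CH:9]C[CH:8]=[CH:1]1.c1coc([CH:2]=[O:7])n1>>Cl[C:5]1=[CH:1][C@@H:8]2C[C@H:9]1[C@H:2](c1ncco1)[O:7]2`

`Cl[C:5]1=[CH:9]C[CH:8]=[CH:1]1.CCC[CH:2]=[O:7]>>CCC[C@@H:2]1[C@H:9]2C[C@H:8]([CH:1]=[C:5]2Cl)[O:7]1`

One class holds both reactions shown: taken from left to right as drawn, either one is a hetero-Diels-Alder reaction of a diene with a heterodienophile.

The single change between the two structures is the group on C2: the oxazol-2-yl member carries an oxazol-2-yl ring there, bound through the ring carbon between oxygen and nitrogen, and the propyl member carries a propyl chain, bound through a methylene end. The left-hand side of each reaction holds two molecules. One is a cyclopentadiene ring with chlorine on C5, double bonds between C5 and C9 and between C1 and C8, and a methylene carbon linking C9 and C8. The other is an aldehyde with C2 as its carbonyl carbon and O7 as its carbonyl oxygen. The right-hand side holds one bicyclic molecule: a six-membered ring of C9, C5, C1, C8, O7 and C2, bridged between C8 and C9 by the methylene carbon. C9-C2 forms, and C8-O7 forms. C2-O7 drops to a single bond, as do C9-C5 and C1-C8. C5-C1 rises to a double bond. On the left-hand side the changed group stands on C2, an atom whose bonds change. On the right-hand side it stands on C2 again, next to C9 and O7.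

At neither level is a structure relaxed again: reactants and products stand as optimised at B3LYP-D3(BJ)/def2-SVP; which member has the lower, that is the more negative, reaction energy is said only for differences above 1.0 kcal/mol; a reaction energy is, for both members, the difference between the separate, relaxed molecules of the two sides, left-hand side subtracted from right-hand side; gas phase and electronic energy are common to the four reaction energies.

The oxazol-2-yl member has a reaction energy of -10.4 kcal/mol at B3LYP-D3(BJ)/def2-SVP, the propyl member one of -10.6 kcal/mol; the two differ by 0.2 kcal/mol: too close to call.

At ωB97M-V/def2-TZVP, -13.5 kcal/mol is computed as the reaction energy of the oxazol-2-yl member, -12.3 kcal/mol as that of the propyl member, so that the oxazol-2-yl member lies 1.2 kcal/mol lower.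

The difference, the propyl member's reaction energy less the oxazol-2-yl member's, is itself a reaction energy: that of a formal exchange, the propyl member's reaction run forwards and the oxazol-2-yl member's run backwards.

The oxazol-2-yl member's reaction energy shifts by -3.1 kcal/mol between B3LYP-D3(BJ)/def2-SVP and ωB97M-V/def2-TZVP; the propyl member's shifts by -1.7 kcal/mol; the difference between the two changes by 1.4 kcal/mol, from -0.2 kcal/mol to +1.2 kcal/mol.

For 1,499 counted pairs from 1,358 reactions of the class, signs aside, the median is 1.3 kcal/mol for a reaction energy's shift and 0.5 kcal/mol for a difference's change, and 1.3 kcal/mol bounds the change in eight pairs out of ten; ranking is possible at B3LYP-D3(BJ)/def2-SVP for 1,075 pairs: at ωB97M-V/def2-TZVP the ranking comes out the same in 960, opposite in 2, too close to call in 113; this pair is one of the pairs counted for the class.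

Looking ahead to the next pair of this class, no correction is applied: the difference at B3LYP-D3(BJ)/def2-SVP is taken over at ωB97M-V/def2-TZVP, and eight times out of ten that misses by 1.3 kcal/mol or less; the lower member stays the lower in 960 of 1,075 pairs that can be ranked; for a single reaction energy the median shift is 1.3 kcal/mol: at least twice a difference's 0.5 kcal/mol; the 1.3 kcal/mol reflects how the differences scatter, not how accurate either level is.

This pair's own difference changes by 1.4 kcal/mol between the two settings, outside the rule's 1.3 kcal/mol; at B3LYP-D3(BJ)/def2-SVP no lower member can be named, while at ωB97M-V/def2-TZVP the oxazol-2-yl member lies lower.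

How often such an estimate holds was counted on some computed cases of the class; for further cases it may hold less often.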